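`Clc1ccc([C:6]#[N+:1][S-:9])cc1.CO[C:3]#[CH:8]>>CO[c:3]1[c:6](-c2ccc(Cl)cc2)[n:1][s:9][cH:8]1`

`Fc1ccccc1[C:6]#[N+:1][S-:9].CO[C:3]#[CH:8]>>CO[c:3]1[c:6](-c2ccccc2F)[n:1][s:9][cH:8]1`

One class holds both reactions shown: taken from left to right as drawn, either one is a 1,3-dipolar cycloaddition of a nitrile sulfide to an alkyne.

The 4-chlorophenyl member and the 2-fluorophenyl member start from the same alkyne, with a methoxy group on C3 and a hydrogen on C8. Its partner on the left-hand side is a nitrile sulfide, the chain C6, N1, S9, with a formal plus charge on N1 and a formal minus charge on S9. On the right-hand side of each reaction stands one molecule, a five-membered ring of C3, C6, N1, S9 and C8 that carries no formal charges. Two bonds are new: C6-C3 forms between the nitrile carbon and the methoxy-bearing alkyne carbon, and S9-C8 forms between the sulfur and the alkyne carbon with the hydrogen. The triple bonds C6-N1 and C3-C8 are gone; those atom pairs are ring bonds on the right. The one changed group is the aryl group on C6. In the 4-chlorophenyl member, chlorine stands on the ring carbon opposite the one bonded to C6. In the 2-fluorophenyl member, fluorine stands on the ring carbon next to that one. On both sides, the aryl ring sits directly on C6, an atom whose bonds change, and the halogen lies further off on that ring.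

One definition serves both members: right-hand side less left-hand side, taken between the separate, relaxed molecules of the two sides; structures are not part of the comparison: reactants and products are those of B3LYP-D3(BJ)/def2-SVP, and so are the harmonic frequencies; neither the level nor the medium changes: each number is a reaction energy at B3LYP-D3(BJ)/def2-SVP in the gas phase; reaction energies are ranked with their signs, the more negative being the lower, and not ranked at 1.0 kcal/mol or less apart; the conditions behind a free energy are an ideal gas at 1 atm for each molecule, and 298.15 K; two molecules end as one in both reactions: translation and rotation are given up for vibration, a loss of entropy that the free energy counts and the electronic energy does not.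

In electronic energy, -86.7 kcal/mol is computed as the reaction energy of the 4-chlorophenyl member, -84.8 kcal/mol as that of the 2-fluorophenyl member; the 4-chlorophenyl member's reaction energy is the lower of the two, by 1.9 kcal/mol.

Taken in free energy, the reaction energy is -68.9 kcal/mol in the 4-chlorophenyl member's case and -66.6 kcal/mol in the 2-fluorophenyl member's: a difference of 2.3 kcal/mol, and the 4-chlorophenyl member lies lower.

Run the 2-fluorophenyl member's reaction forwards and the 4-chlorophenyl member's backwards, on paper: the energy of that exchange is the 2-fluorophenyl member's reaction energy less the 4-chlorophenyl member's.

From electronic energy to free energy, +17.8 kcal/mol is the shift of the 4-chlorophenyl member's reaction energy and +18.2 kcal/mol that of the 2-fluorophenyl member's; with its sign, the difference is +1.9 kcal/mol before and +2.3 kcal/mol after the change, 0.4 kcal/mol apart.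

The count for this class covers 363 pairs built from 281 reactions: one reaction energy shifts by 16.9 kcal/mol and a pair's difference by 0.3 kcal/mol (median sizes); in eight pairs out of ten the difference changes by 0.8 kcal/mol at most; for the 186 pairs that can be ranked in electronic energy, the ranking in free energy is the same in 170, reversed in none and too close to call in 16; that count includes this pair.

On a further pair from this class, the difference in electronic energy serves as the estimate in free energy, to within 0.8 kcal/mol eight times out of ten; in 170 of the 186 ranked pairs the lower member stays the same; the 0.3 kcal/mol of a difference compares with 16.9 kcal/mol for a reaction energy on its own: at least double; the counts compare one setting with the other and give no verdict on the harmonic treatment.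

The rule, applied to this pair, misses by 0.4 kcal/mol, within the 0.8 kcal/mol allowed; the ranking is the same both times: the 4-chlorophenyl member lies lower in electronic energy and in free energy.

How often such an estimate holds was counted on some computed cases of the class; for further cases it may hold less often.

With the geometries unchanged, a better level, ωB97M-V/def2-TZVP, gives electronic reaction energies of -93.2 kcal/mol for the 4-chlorophenyl member and -92.7 kcal/mol for the 2-fluorophenyl member. By those values the two reaction energies are too close to rank. In free energy, by the same corrections as above, they become -75.4 kcal/mol for the 4-chlorophenyl member and -74.5 kcal/mol for the 2-fluorophenyl member, so there the two reaction energies are too close to rank.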